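Take `N#CC[N:7]=[N+:5]=[N-:3].CC[C:4]#[C:1]C(=O)OC>>CC[c:4]1[n:3][n:5][n:7](CC#N)[c:1]1C(=O)OC` and name the bonds: N7-C1 and N3-C4 have to be made, and none has to be broken outright. As drawn, from left to right, this step is a 1,3-dipolar cycloaddition of an azide to an alkyne.

What are the two molecules, then? The azide `N#CC[N:7]=[N+:5]=[N-:3]` holds a chain of three nitrogens, N7, N5 and N3. N7 carries a methylene group, and that methylene carries a cyano group. N5, in the middle of the chain, is drawn with a positive formal charge. N3, at the end of the chain, is drawn with a negative formal charge and carries no substituent.

Now the partner. The alkyne `CC[C:4]#[C:1]C(=O)OC` has its triple bond between C4 and C1. What sits on those two carbons? C4 carries an ethyl group. C1 carries a methyl ester group, attached through its carbonyl carbon. Neither molecule contains a ring as drawn.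

Which atom meets which? Read the labels and you have it: N7, the nitrogen with the substituent, takes C1, the carbon with the ester group, and the new bond is N7-C1. N3, the bare nitrogen, takes C4, the carbon with the ethyl group, and the new bond is N3-C4.

What about the bonds that are there already? You have these to watch: N7-N5 and N5-N3, each drawn as a double bond in the azide, and C1-C4, drawn as a triple bond in the alkyne. No bond inside the cyano group, the methyl ester group or the ethyl group stands among those that change.

And what is new in the product `CC[c:4]1[n:3][n:5][n:7](CC#N)[c:1]1C(=O)OC`? It has a five-membered ring of three nitrogens and two carbons, closed by N7-C1 and N3-C4, and N7-N5, N5-N3 and C1-C4 are now ring bonds. Counted from the separated molecules; in this class two molecules meet at the saddle point; all at B3LYP-D3(BJ)/def2-SVP, geometries and harmonic frequencies too, as ideal gases at 298.15 K and 1 atm each. Added here are the changes in zero-point energy and thermal enthalpy and the entropy term, which is minus the temperature times the change in entropy. A correction of +15.2 kcal/mol leads from 10.9 kcal/mol in electronic energy to 26.1 kcal/mol in free energy. By itself the entropy term is +14.9 kcal/mol: two molecules that moved freely are one unit at the saddle point, and that motion is now vibration. In the 132 reactions counted for this class the median correction is +12.4 kcal/mol, four in five from +11.5 kcal/mol to +14.1 kcal/mol; here it lies over that range. What to try on a further reaction of the class: add 12.4 kcal/mol, allow a margin of 1.7 kcal/mol; at least four cases in five stayed inside that. This reaction's own sum, 23.3 kcal/mol, misses the computed 26.1 kcal/mol by 2.8 kcal/mol: outside the margin.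

How often such an estimate holds was counted on some computed cases of the class; for further cases it may hold less often.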